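The propyl member: `CCC[C:8]([C-:3](C(F)(F)F)[N+:5](C)=[CH2:4])=[O:7]>>CCC[C:8]1=[C:3](C(F)(F)F)[N:5](C)[CH2:4][O:7]1`. The cyclopropyl member: `C[N+:5](=[CH2:4])[C-:3](C(F)(F)F)[C:8](C1CC1)=[O:7]>>C[N:5]1[CH2:4][O:7][C:8](C2CC2)=[C:3]1C(F)(F)F`. The two reactions shown share their class: either one, taken from left to right as drawn, is a ring closure of an acyl azomethine ylide to a 4-oxazoline.

One change separates the two: the propyl group on C8 of the propyl member is a cyclopropyl group in the cyclopropyl member. Left-hand side, both members: an open chain between the reacting atoms. C3 carries the formal negative charge and is bonded to N5 and C8. N5 carries the formal positive charge and has a double bond to the methylene carbon C4. C8 is a ketone carbon, double-bonded to O7. Right-hand side, both members: a neutral five-membered ring of C3, N5, C4, O7 and C8, with both formal charges gone. The new bond is C4-O7, which forms and closes the ring. C3-C8 rises to a double bond. N5-C4 drops to a single bond. C8-O7 drops to a single bond. Now the varied group, noted for later: on both sides it sits directly on C8, an atom whose bonds change. On the left, that makes it a substituent of the ketone carbon. On the right, it is a substituent of the ring carbon in the C3-C8 double bond, with O7 as that carbon's ring neighbour.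

Either member's reaction energy is a difference between the reactant and the product, each at its lowest located minimum: right-hand side less left-hand side; the level B3LYP-D3(BJ)/def2-SVP and the gas phase are common to the four reaction energies; reaction energies are ranked with their signs, the more negative being the lower, and not ranked at 1.0 kcal/mol or less apart; neither kind of energy has structures of its own: structures and harmonic frequencies are those of B3LYP-D3(BJ)/def2-SVP; in the free energies the temperature is 298.15 K and each molecule is an ideal gas at 1 atm. In electronic energy, -11.6 kcal/mol is computed as the reaction energy of the propyl member, -10.1 kcal/mol as that of the cyclopropyl member: a difference of 1.5 kcal/mol, and the propyl member lies lower. In free energy the propyl member shows a reaction energy of -10.3 kcal/mol, the cyclopropyl member one of -8.5 kcal/mol; the two differ by 1.8 kcal/mol, with the propyl member the lower. The cyclopropyl member's reaction energy less the propyl member's equals the energy of an exchange on paper, in which the cyclopropyl member's reaction runs forwards and the propyl member's backwards. As the kind of energy changes, the propyl member's reaction energy shifts by +1.3 kcal/mol, the cyclopropyl member's by +1.6 kcal/mol; with its sign, the difference is +1.5 kcal/mol before and +1.8 kcal/mol after the change, 0.3 kcal/mol apart. For 30 counted pairs from 33 reactions of the class, the median shift of a reaction energy is 1.3 kcal/mol in size, the median change of a difference 0.2 kcal/mol; eight in ten differences change by 0.6 kcal/mol or less; of 23 pairs with a lower member in electronic energy, that member is still the lower in free energy in 22, the other one in none, and the call is too close in 1; the pairs counted for the class include this pair. On a further pair from this class, the difference in electronic energy is kept as the estimate in free energy, with 0.6 kcal/mol either way covering eight cases out of ten; in 22 of the 23 ranked pairs the lower member stays the same; single reaction energies are shifted at least twice as much, 1.3 kcal/mol against 0.2 kcal/mol in the median; whether the harmonic treatment is right in itself, these counts do not say. Carried over unchanged, this pair's difference would be off by 0.3 kcal/mol, within the 0.6 kcal/mol allowed; in electronic energy as in free energy, the lower reaction energy belongs to the propyl member.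

How often such an estimate holds was counted on some computed cases of the class; for further cases it may hold less often.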